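The bonds to be made and broken in `C1CC[CH2:2][C:3](C2CC2)([N+:8](=[O:5])[O-:9])C1>>[O:5]=[N:8][OH:9].C1CC[CH:2]=[C:3](C2CC2)C1` are H2-O9, which forms, and H2-C2 and C3-N8, which break. As drawn, from left to right, this step is a five-centre loss of nitrous acid from a nitroalkane. The reactant holds a ring of six carbon atoms. Within that ring, C3 carries the nitro group, attached through N8, and a cyclopropyl group, and its ring neighbour C2 carries H2. The oxygen O9 of the nitro group takes up H2, O5 stays bound to N8, and C2-C3 rises to a double bond in the ring of the product.

Several questions are open. Does the path pass through an intermediate? Do the two bonds to H2 change as a pair? How far has each bond come at the transition state, and how high is the barrier?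

Along the path the bonds change in one stage. For the transferred hydrogen, along the path H2-C2 and H2-O9 change together. The optimised reactant has an H2-C2 distance of 1.10 Å at the reactant end of the path and a C3-N8 distance of 1.56 Å. The saddle point shows lengths of 1.32 Å for H2-O9 and 1.31 Å for H2-C2 and 2.34 Å for C3-N8 at the transition state, and the product end of the path has an H2-O9 distance of 0.99 Å at the product end of the path.

How far do these distances correspond to progress in bonding? Here, by bond order is meant the Wiberg bond order in the IAO basis, by charge the IAO charge, at B3LYP-D3(BJ)/def2-SVP. For the two bonds to H2, H2-C2 has covered 53% of the way to its product bond order at the transition state, and H2-O9 has covered 47% of the way to its product bond order. For the bond between carbon and nitrogen, C3-N8 has covered 79% of the way to its product bond order. In direct comparison, at the transition state, C3-N8 is further along than H2-C2, and C3-N8 is further along than H2-O9 at the transition state. The same structure has a C2-C3 bond order of 1.35 at the transition state, an N8-O9 bond order of 1.33 and an O5-N8 bond order of 1.68. Over the three bonds drawn as forming or breaking, on average the three forming and breaking bonds stand at 60% of their change in bond order, and the transition state is central.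

What do the charges on the atoms at the two moving centres do between these structures? The transferred atom appears as H2 with a charge of 0.14 e at the reactant end of the path and as H2 with a charge of 0.28 e at the transition state. The nitrogen of the departing group appears as N8 with a charge of 0.54 e at the reactant end of the path and as N8 with a charge of 0.25 e at the transition state.

Now the height of the climb. For the energies, unless the sentence names something else, read every energy as electronic energy at ωB97M-V/def2-TZVP on geometries from B3LYP-D3(BJ)/def2-SVP in the gas phase and every barrier as measured from the minimum at the reactant end of the path. The calculation gives a barrier that comes to 44.9 kcal/mol in electronic energy above the minimum at the reactant end of the path at ωB97M-V/def2-TZVP//B3LYP-D3(BJ)/def2-SVP in the gas phase. A continuum medium changes this picture in one further number: at B3LYP-D3(BJ)/def2-SVP, in electronic energy, a conductor-like polarizable continuum model of acetonitrile in place of the gas phase lowers the barrier, counted from the reactant at its lowest located minimum, by 2.0 kcal/mol. Where does the step end? The two sides of the drawn reaction are separated by a reaction energy that comes to 14.4 kcal/mol in electronic energy between the minima at the two ends of the path at ωB97M-V/def2-TZVP//B3LYP-D3(BJ)/def2-SVP in the gas phase.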